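On the board we have `O=C(N/N=C/c1ccc(Br)cc1)c1ccc([CH2:1][N:3]2[CH2:2][CH2:4][CH2:8][C@H:7]([OH:6])[CH2:9]2)cc1`. We begin at the bromine on the far benzene ring and walk through the hydrazone chain to the amide carbonyl, across the central benzene ring, and along to the benzylic C1, which is bonded to N3. There the moving part begins: the ring C2-C4-C8-C7-C9-N3, with the hydroxyl O6 on C7. What happens here is a piperidine ring moving out of its chair. The chair is the one in which O6 on C7 is axial and C1 on N3 is axial. The path starts from this chair, which need not be the lower one. A neural network potential named OrbMol v2 gave geometries and energies.

The forecaster read O6 and the benzylic C1 as lying on the same ring face, both axial, with only C9 between C7 and N3, and judged the starting chair unusually strained by the hydroxyl oxygen pressing on the benzylic methylene. The nitrogen lone pair pointed outward in that chair, the forecaster reasoned, leaving the hydroxyl only a weak contact with the aromatic ring. As the ring twisted, O6 and C1 looked set to splay apart, releasing some of the clash along the path, and that argued for a barrier lower than an unsubstituted ring needs. The twist-boat, in this thinking, paid its usual torsional penalty but shed most of the diaxial repulsion. H6 might also swing toward the nitrogen lone pair and form a modest intramolecular hydrogen bond, and together these effects promised a far smaller endothermicity than the parent ring's. The hydrazone and bromophenyl end was written off as a spectator, with the benzyl group simply swinging to a comfortable rotamer.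

Now we put the calculation on the board. Gas-phase electronic energy is meant, counted from the first minimum, except where stated. The ring crosses a 10.7 kcal/mol barrier in electronic energy. The path was followed from one starting conformer. The guess for the barrier in electronic energy, 8.0 kcal/mol, turned out 2.7 kcal/mol too low. Beside that number we write 10.6 kcal/mol as the free energy of activation at 298 K (low modes treated after Grimme). The potential imitates ωB97M-V with def2-TZVPD. At the transition state the total of the bond angles around N3 comes to 335°; it is about 340° in the chair and about 340° in the twist-boat. A turn about C7-O6 comes with the motion. We follow the path down to the end of the step. From the chair the ring moves to a twist-boat. Counted from the start, the final form is 7.3 kcal/mol higher in electronic energy. For the end minus the start in electronic energy the guess came to 2.5 kcal/mol, 4.8 kcal/mol too low. In free energy at 298 K, end minus start is 6.6 kcal/mol. We also note 3.4 kcal/mol in electronic energy for the reverse step. The step stops before the opposite chair, which was not computed.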